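Question: how does the aminooxy group of `C/[CH:3]=[CH:9]/[C:2](=[O:6])[O:8]N` travel from the carbonyl carbon to the far alkene carbon to give `C[C@H](C=C=O)ON`, and how high is the barrier?

Start with the groups on the reacting atoms. C2 is the carbonyl carbon: it carries the doubly bonded O6, the singly bonded O8 and the alkene carbon C9. O8 bears an amino group. C9 is doubly bonded to C3, and C3 carries a methyl group. In the product O8 sits on C3, which has become a saturated carbon with four different neighbours, while C9, C2 and O6 make up a ketene unit. Two bonds change as drawn at oxygen: C3-O8 forms and C2-O8 breaks. In the carbon chain C9-C3 drops to a single bond and C2-C9 rises to a double bond. The atoms O8, C2, C9 and C3 form a ring of four atoms at the transition state.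

What would one expect from these structures alone? The forecaster reasoned that the four-membered arrangement should be uncomfortable for an oxygen bonded to both carbons at once. It reasoned that the bond to the carbonyl carbon would therefore stretch first, and that the oxygen would swing over to the alkene carbon only afterwards. The forecaster thought that the product would lie above the reactant in energy, and it expected a late transition state on those grounds. The forecaster argued that the migrating group would never truly depart, so a single saddle with no intermediate was expected. The forecaster judged that the lost ester conjugation, the tight geometry and the climb to the product should combine into a high barrier.

Now follow the path. Two conventions come in here: unless something else is named, an energy here is an electronic energy at B3LYP-D3(BJ)/def2-SVP in the gas phase, and a barrier is counted from the minimum at the reactant end of the path, and the bond orders are of Wiberg's kind, in the IAO basis. The place to look is O8 and its two carbon partners. On the reactant side, at 25% of the stretch of the path in which the bonds change the electronic energy at B3LYP-D3(BJ)/def2-SVP in the gas phase is 42.7 kcal/mol above the minimum at the reactant end of the path, with C3-O8 at 2.21 Å (bond order 0.09), C2-O8 at 1.44 Å (0.91).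

Next, where does the summit stand between the two ends? The calculation finds that the transition state comes at 53% of the stretch of the path in which the bonds change. On its position, the blind forecast that the transition state would be late does not hold: judged by how far the bond changes have come, the transition state is central.

Beyond the summit the same two distances are again the thing to watch. There, at 75% of the stretch of the path in which the bonds change the electronic energy at B3LYP-D3(BJ)/def2-SVP in the gas phase is 45.9 kcal/mol above the minimum at the reactant end of the path, with C3-O8 at 1.58 Å (bond order 0.81), C2-O8 at 1.89 Å (0.29).

Do the two bonds at oxygen change one by one? On the sequence, the blind forecast that C2-O8 would change before C3-O8 along the path does not hold: along the path C3-O8 and C2-O8 change together. On the shape of the path, the forecast that the path would run in one stage holds: the path runs in one stage.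

That leaves the height. For the path itself the calculation gives a barrier of 56.6 kcal/mol in electronic energy above the minimum at the reactant end of the path at B3LYP-D3(BJ)/def2-SVP in the gas phase. Single-point energies on the same geometries give a barrier of 58.5 kcal/mol in electronic energy above the minimum at the reactant end of the path at ωB97M-V/def2-TZVP//B3LYP-D3(BJ)/def2-SVP in the gas phase. On the height, the blind forecast of 52.0 kcal/mol for the barrier in electronic energy above the minimum at the reactant end of the path at B3LYP-D3(BJ)/def2-SVP in the gas phase came out 4.6 kcal/mol too low.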